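How high is the barrier of this step, when one saddle point can be quoted as so many different numbers?

Let us read the drawing together: `C1CC1[C:2]#[N+:7][O-:5].C[C:6]#[C:8]Br>>C[c:6]1[o:5][n:7][c:2](C2CC2)[c:8]1Br`. The cyclopropyl group sits on C2, and C2 is bonded to N7, which carries O5. On the other partner, C6 bears a methyl group and C8 bears the bromine. Two bonds form: C2-C8 and O5-C6. The product as drawn holds a ring of five atoms.

As drawn, from left to right, this step is a 1,3-dipolar cycloaddition of a nitrile oxide to an alkyne.

Before any calculation, the forecaster reasoned that the cyclopropyl group should neither raise nor lower the barrier much. The bromine should lower the frontier orbital energies of the alkyne and help the step, but it should also cost something at the forming bond to C2. The forecaster argued that a triple bond should be hard to distort toward the bent saddle point. The forecaster reasoned that the trade of two pi bonds for two sigma bonds should release energy. It expected the delocalization of the new ring to add further stabilization.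

Now we need a convention, so that each figure has one meaning: the level is ωB97M-V/def2-TZVP//B3LYP-D3(BJ)/def2-SVP in the gas phase, the energies are given in electronic energy and a barrier is counted from the separated molecules, unless something else is named. The calculation places the saddle point at a 14.3 kcal/mol barrier above the separated molecules, in electronic energy at ωB97M-V/def2-TZVP//B3LYP-D3(BJ)/def2-SVP in the gas phase. The blind forecast of 12.0 kcal/mol for the barrier in electronic energy above the separated molecules at ωB97M-V/def2-TZVP//B3LYP-D3(BJ)/def2-SVP in the gas phase was 2.3 kcal/mol too low.

That is your starting figure, so let us walk through the kinds of energy. The next stop is a 14.9 kcal/mol barrier above the separated molecules, in electronic energy with zero-point energy at ωB97M-V/def2-TZVP//B3LYP-D3(BJ)/def2-SVP in the gas phase. After it comes a 14.5 kcal/mol barrier above the separated molecules, in enthalpy at ωB97M-V/def2-TZVP//B3LYP-D3(BJ)/def2-SVP in the gas phase. The free energy brings a 26.2 kcal/mol barrier above the separated molecules, in free energy (harmonic, 1 atm) at ωB97M-V/def2-TZVP//B3LYP-D3(BJ)/def2-SVP in the gas phase. The treatment of low modes brings a 26.9 kcal/mol barrier above the separated molecules, in free energy (low modes after Grimme, 1 atm) at ωB97M-V/def2-TZVP//B3LYP-D3(BJ)/def2-SVP in the gas phase.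

The standard state for a dissolved species is a fixed concentration of its molecules, in place of the fixed pressure used for a gas. Moving to that standard state gives a 24.3 kcal/mol barrier above the separated molecules, in free energy (harmonic, 1 M) at ωB97M-V/def2-TZVP//B3LYP-D3(BJ)/def2-SVP in the gas phase. With the low modes treated as well, the figure is a 25.0 kcal/mol barrier above the separated molecules, in free energy (low modes after Grimme, 1 M) at ωB97M-V/def2-TZVP//B3LYP-D3(BJ)/def2-SVP in the gas phase.

Now keep the geometries and change the method: with the saddle point and the minima on both sides kept as optimised at B3LYP-D3(BJ)/def2-SVP, the barrier in electronic energy above the separated molecules in the gas phase comes to 10.4 kcal/mol at B3LYP-D3(BJ)/def2-SVP, 12.7 kcal/mol at B3LYP-D3(BJ)/def2-TZVP, 13.9 kcal/mol at M06-2X/6-31G(d), 17.3 kcal/mol at ωB97X-D/def2-TZVP and 14.3 kcal/mol at ωB97M-V/def2-TZVP. Taken one at a time, going from B3LYP-D3(BJ)/def2-SVP to B3LYP-D3(BJ)/def2-TZVP//B3LYP-D3(BJ)/def2-SVP, in electronic energy in the gas phase, raises the barrier, counted from the separated molecules, by 2.3 kcal/mol. Next, going from B3LYP-D3(BJ)/def2-SVP to M06-2X/6-31G(d)//B3LYP-D3(BJ)/def2-SVP, in electronic energy in the gas phase, raises the barrier, counted from the separated molecules, by 3.5 kcal/mol. And going from B3LYP-D3(BJ)/def2-SVP to ωB97X-D/def2-TZVP//B3LYP-D3(BJ)/def2-SVP, in electronic energy in the gas phase, raises the barrier, counted from the separated molecules, by 6.9 kcal/mol.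

Continuum models come last. For the polar medium, going from the gas phase to a conductor-like polarizable continuum model of acetonitrile at B3LYP-D3(BJ)/def2-SVP, in electronic energy, raises the barrier, counted from the separated molecules, by 2.4 kcal/mol, and going from the gas phase to the SMD (solvation model based on density) continuum model of acetonitrile at B3LYP-D3(BJ)/def2-SVP, in electronic energy, raises the barrier, counted from the separated molecules, by 2.3 kcal/mol. For the other medium, going from the gas phase to a conductor-like polarizable continuum model of toluene at B3LYP-D3(BJ)/def2-SVP, in electronic energy, raises the barrier, counted from the separated molecules, by 1.3 kcal/mol, and going from the gas phase to the SMD (solvation model based on density) continuum model of toluene at B3LYP-D3(BJ)/def2-SVP, in electronic energy, raises the barrier, counted from the separated molecules, by 1.9 kcal/mol.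

Finally, let us see where the step leads. The path ends at a reaction energy of -84.2 kcal/mol between the minima at the two ends of the path, in electronic energy at ωB97M-V/def2-TZVP//B3LYP-D3(BJ)/def2-SVP in the gas phase. The geometry's own method gives a reaction energy of -78.7 kcal/mol between the minima at the two ends of the path, in electronic energy at B3LYP-D3(BJ)/def2-SVP in the gas phase. The calculation also yields a reaction energy of -89.1 kcal/mol between the separate, relaxed molecules of the two sides, in electronic energy at ωB97M-V/def2-TZVP//B3LYP-D3(BJ)/def2-SVP in the gas phase. The blind forecast of -68.0 kcal/mol for the reaction energy in electronic energy between the separate, relaxed molecules of the two sides at ωB97M-V/def2-TZVP//B3LYP-D3(BJ)/def2-SVP in the gas phase was 21.1 kcal/mol too high.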